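I read the groups on the reacting atoms first. Here is the step as drawn: `O=[N+]([O-])c1cc[c:9]([S@@+:2]([CH2-:7])[CH2:5][CH3:4])cc1>>O=[N+]([O-])c1cc[c:9]([S:2][CH3:7])cc1.[CH2:5]=[CH2:4]`. S2 carries three groups: the ring at C9, the bare carbon C7, and an ethyl group through C5. S2 bears the formal positive charge and C7 the formal negative charge. The ring has a nitro group para to C9. C4 is the end carbon of the ethyl group, and H4 sits on it. So C7 and H4 are both within reach of the same sulfur.

As drawn, from left to right, this step is an alpha',beta elimination of a free sulfonium ylide over five centres, the ylide carbon taking the beta hydrogen, giving an alkene and a sulfide.

Now the bookkeeping. H4-C7 forms. H4-C4 breaks. C5-S2 breaks. C4-C5 rises to a double bond in the alkene that leaves.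

What would one expect from these structures? The forecaster reasoned that the nitrophenyl ring would ease the C5-S2 cleavage. It expected the same ring to temper the basicity of C7. It thought the two effects would roughly offset. The forecaster assumed that the ethyl group gave H4 no extra acidity. A barrier typical of a cyclic hydrogen transfer coupled to heterolytic cleavage should result. The forecaster judged C7 a strong base, so the proton transfer should lead. H4-C4 should be stretched well past its equilibrium value, and H4-C7 should still be fairly long. By bond order, H4-C4 should be further along than H4-C7.

Now I test this, bond by bond. I start from an H4-C4 distance of 1.10 Å at the reactant end of the path and a C5-S2 distance of 1.86 Å. Moving along, the optimised structure has 1.75 Å for H4-C7 and 1.21 Å for H4-C4 and 2.30 Å for C5-S2 at the transition state. On the forming bond, the forecast of 1.42 Å for H4-C7 was 0.33 Å too short. The forecast of 1.36 Å for H4-C4 was 0.15 Å too long.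

Lengths alone leave me short of a measure of progress, so I switch to a second one. The charges are IAO charges and the bond orders are of Wiberg's kind, in the IAO basis, at B3LYP-D3(BJ)/def2-SVP. I take the two bonds to hydrogen as a pair: H4-C7 has made 26% of its change in bond order at the transition state, and H4-C4 has made 26% of its change in bond order. Along the path H4-C4 and H4-C7 change together. The blind forecast that H4-C4 would be further along than H4-C7 at the transition state does not hold: H4-C4 and H4-C7 are about equally far along at the transition state.

Next, the bond to sulfur. C5-S2 has made 48% of its change in bond order at the transition state. C5-S2 is further along than H4-C4 at the transition state. So the forecaster's guess that the proton transfer would lead does not hold.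

Where does that put the saddle point? The three forming and breaking bonds have made 33% of their change in bond order on average at the transition state, and the saddle point is early. The path runs in one stage.

I check the two formally charged atoms next. The sulfur shows S2 with a charge of 0.75 e at the reactant end of the path, then S2 with a charge of 0.51 e at the transition state. The ylide carbon shows C7 with a charge of -0.81 e at the reactant end of the path, then C7 with a charge of -0.65 e at the transition state.

Now the height of the climb. Barriers are counted from the reactant at its lowest located minimum; unless something else is named they are given in electronic energy, in the gas phase, at ωB97M-V/def2-TZVP//B3LYP-D3(BJ)/def2-SVP. The calculation arrives at a barrier in electronic energy above the reactant at its lowest located minimum at ωB97M-V/def2-TZVP//B3LYP-D3(BJ)/def2-SVP in the gas phase that comes to 20.6 kcal/mol. The blind forecast of 24.0 kcal/mol for the barrier in electronic energy above the reactant at its lowest located minimum at ωB97M-V/def2-TZVP//B3LYP-D3(BJ)/def2-SVP in the gas phase was 3.4 kcal/mol too high.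

Where does the step end? It closes with a -27.9 kcal/mol reaction energy in electronic energy between the separate, relaxed molecules of the two sides at ωB97M-V/def2-TZVP//B3LYP-D3(BJ)/def2-SVP in the gas phase.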